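Take the reaction as drawn: `C[C@H:1]1[CH:9]=[C:5](Cl)[CH2:2][S:7]1(=O)=O>>C/[CH:1]=[CH:9]\[C:5](Cl)=[CH2:2].O=[S:7]=O`. What sits on the reacting atoms? Start with C1: it carries a methyl group and one hydrogen, it is a stereocentre as drawn, and it is bonded to S7 and to C9. C2 is a methylene carbon with two hydrogens, and it stands between S7 and C5. C5 carries a chlorine atom and C9 carries one hydrogen; these two carbons are joined by the double bond of the reactant. S7 carries two oxygens, each drawn with a double bond to sulfur, and its two carbon neighbours are C1 and C2. Count round the ring of `C[C@H:1]1[CH:9]=[C:5](Cl)[CH2:2][S:7]1(=O)=O` and you get five atoms: C1, C9, C5, C2 and S7.

As drawn, from left to right, this step is a cheletropic loss of sulfur dioxide from a 3-sulfolene to a diene.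

So what has to change, bond by bond? Two bonds break, C1-S7 and C2-S7, and both of them end on the same sulfur atom. That sulfur leaves with its two oxygens as `O=[S:7]=O`. Are the two carbons that part from S7 alike? Look at what they bear: C1 has the methyl group directly on it, while C2 has two hydrogens and the chlorine atom sits on its neighbour C5.

Now follow the carbon chain, which runs C1, C9, C5, C2. Every link of this chain is already there in the reactant, so the carbon skeleton stays connected as it was, and what changes along it is the bond order. C1-C9 rises to a double bond. C5-C2 rises to a double bond. C9-C5 drops to a single bond. What you have at the end is the diene `C/[CH:1]=[CH:9]\[C:5](Cl)=[CH2:2]`. Read its substituents from one end of the chain to the other: the methyl group on C1, a hydrogen on C9, the chlorine atom on C5, and a methylene end at C2. C1 is now an alkene carbon with one hydrogen, and the stereocentre of the reactant is gone.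

How far have these bonds come when the path passes its saddle point, and where does this step stand among its relatives?

How far a bond has come means the share that it has made of its change in Wiberg bond order between the path's two ends; energies are electronic, at B3LYP-D3(BJ)/def2-SVP, in the gas phase, counted from the minimum at the reactant end of the path. 22.9 kcal/mol up to the saddle point, +2.4 kcal/mol from end to end of the path. The saddle point has C1-S7 at 2.46 Å (bond order 0.27) and C2-S7 at 2.25 Å (bond order 0.38). The 408 steps of its class, computed alike, have a median of 54% for how far the two breaking bonds have come at the saddle point, and eight of ten lie between 50% and 58%; here it is 56% on the mean: this step lies inside that span. These steps split at their median reaction energy, +1.1 kcal/mol: the half with the lower reaction energies has its saddle points at a median of 54%, the other half at 55%: in this class the two halves do not part clearly; this step is of the half with the higher reaction energies. Three classes, computed alike and ordered by their median reaction energies, each with that median and, behind it, the median of how far the bonds have come at its saddle points: an addition of a singlet carbene to an alkyne (a cyclopropene forms), 45 steps: -66.8 kcal/mol, 26%; a transfer of two hydrogens from formic acid to an imine, drawn as one step, 37 steps: -17.3 kcal/mol, 50%; this step's class, 408 steps: +1.1 kcal/mol, 54%. With the geometries unchanged, a better level, ωB97M-V/def2-TZVP, gives this step a barrier of 37.7 kcal/mol and a reaction energy of +13.8 kcal/mol. At ωB97M-V/def2-TZVP the median reaction energy for this step's class would be about +14 kcal/mol in place of +1.1 kcal/mol.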